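Student: In `[H]/N=[C:4]1\C[C:3]1(C)[CH:1]=[C:9]=N>>[H]/N=[C:9]1/[CH:1]=[C:3](C)C/[C:4]1=N\[H]`, which bonds change, and what does the saddle point look like?

Tutor: Read the drawn structures. The reactant `[H]/N=[C:4]1\C[C:3]1(C)[CH:1]=[C:9]=N` holds a three-membered ring made of C4, C3 and a methylene carbon. C4 bears an exocyclic imine nitrogen. C3 bears a methyl group and the carbon C1, and C1 is double-bonded to C9, which is double-bonded in turn to a terminal nitrogen. In the product `[H]/N=[C:9]1/[CH:1]=[C:3](C)C/[C:4]1=N\[H]` there is a five-membered ring. To get it, C4-C9 forms and C4-C3 breaks. C3-C1 rises to a double bond, and C9-C1 drops to a single bond. The four reacting atoms C4, C3, C1 and C9 make up a four-membered ring at the transition state.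

What would one expect from the structures alone? The forecaster reasoned that opening the small ring would drive the cleavage of C4-C3. It thought that the imine at C4 would stabilise the electron developing there. It reasoned that the electron developing at C3 would spread over C1 and C9, and that this would prepare C9 for the new bond. The methyl group was thought to help C3 further. The forecaster concluded that the barrier should lie below that of an unassisted ring opening. It expected the breaking bond to be stretched a long distance, while it expected C4 to be only approaching C9.

The RGD1 data set gives the saddle point and the energies: electronic energies at B3LYP-D3/TZVP in the gas phase, each side as the set optimised it. Ours, on the set's geometries, are the bond orders (Wiberg, IAO basis) and the IAO charges, at B3LYP-D3(BJ)/def2-SVP. The set assigned the saddle point to this reaction with a trained classifier, and it reports no path followed from it at a DFT level.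

Now the geometry. The calculation gives lengths of 2.04 Å for C4-C9 and 1.78 Å for C4-C3 at the transition state. On the forming bond: the forecast of 2.45 Å for C4-C9 is 0.41 Å longer than the calculated value. On the breaking bond: the forecast of 2.25 Å for C4-C3 is 0.47 Å longer than the calculated value.

How far has each bond come? By the bond orders, C4-C9 has made 38% of its change in bond order, and C4-C3 has made 41% of its change in bond order. On the two bonds compared: the blind forecast that C4-C3 would be further along than C4-C9 at the transition state does not hold: C4-C3 and C4-C9 are about equally far along at the transition state. On the position of the saddle point: the transition state is early.

How high is the climb? The calculation gives a 43.5 kcal/mol barrier above the reactant. On that energy: the blind forecast of 32.0 kcal/mol for the barrier lies 11.5 kcal/mol under the calculated value. For the two sides the calculation gives a -50.9 kcal/mol reaction energy. The back reaction faces a reverse barrier of 94.4 kcal/mol above the product.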